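In `CN(C)C(=O)c1ccc[c:8]([N:1]=[N+:6]=[N-:4])[n:9]1>>CN(C)C(=O)c1ccc[c:8]2[n:1][n:6][n:4][n:9]12`, the bond to be made is N9-N4, and no bond has to be broken. The step drawn here, read from left to right, is an azide-tetrazole ring closure.

The reactant is a pyridine with two substituents. Its six-membered ring holds five carbons and one nitrogen, N9. On one side of N9 stands C8, which bears the azide chain through N1. On the other side of N9 stands the ring carbon that bears the dimethylamide group. That group is attached through its carbonyl carbon, and its amide nitrogen carries two methyl groups. The three remaining ring carbons each carry a hydrogen, and one of them is the neighbour of C8.

The azide chain runs N1, N6, N4. N1 is the atom bonded to C8, N6 is the central atom with the formal positive charge, and N4 is the terminal atom with the formal negative charge. Both links of the chain are drawn as double bonds. N1 bears nothing beyond C8 and N6, and N4 bears no substituent at all.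

The new bond N9-N4 joins the terminal atom of the azide chain to the ring nitrogen. C8, N1, N6, N4 and N9 then make up a five-membered ring of one carbon and four nitrogens, drawn in the product as a tetrazole ring that shares C8 and N9 with the six-membered ring. The product is thus bicyclic, and it is drawn with no formal charges. N9 has two ring neighbours in the reactant and three in the product: C8, the carbon bearing the dimethylamide group, and N4. C8-N1, drawn as a single bond in the reactant, gains double-bond character. N6-N4 is present on both sides of the arrow, as a link of the azide chain in the reactant and as a bond of the five-membered ring in the product. The dimethylamide group is drawn the same on both sides, and it stays on the ring carbon adjacent to N9.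

Energies are electronic, at B3LYP-D3(BJ)/def2-SVP in the gas phase, counted from the minimum at the reactant end of the path; how far a bond has come means the share made of its change in Wiberg bond order between the path's two ends. This step's barrier is 21.1 kcal/mol and its reaction energy +2.7 kcal/mol. At the saddle point N9-N4 measures 1.97 Å (bond order 0.46). There the forming bond has come 38% of its way; in its class, 382 steps computed alike, the median is 36% and eight of ten lie between 23% and 39%: this step lies at the upper edge of that span, within a point of its end. Cut in two at their median reaction energy, +0.9 kcal/mol, these steps part so: the half with the lower reaction energies has its saddle points at a median of 25%, the other half at 38%: in this class the bonds have come less far at the saddle points of the steps with the lower reaction energies; this step is of the half with the higher reaction energies. Beside two other classes computed alike, from the most downhill on, each with its median reaction energy and the median of how far the bonds have come at its saddle points: a 1,3-dipolar cycloaddition of an azomethine ylide to an alkyne, 123 steps: -67.2 kcal/mol, 21%; a Claisen-type [3,3]-sigmatropic rearrangement of an allyl vinyl or allyl aryl ether, sulfide or amine, 2,117 steps: -16.3 kcal/mol, 44%; this step's class, 382 steps: +0.9 kcal/mol, 36%. Within 13 points of the median of this step's class: there lie eight of ten or more of its steps, and so much a next step of the class has to allow for; less far the lower that next step's reaction energy. B3LYP-D3(BJ)/def2-SVP puts this step's reaction energy too high: on the same geometries ωB97M-V/def2-TZVP gives -3.2 kcal/mol. In electronic energy the step is therefore downhill, not uphill. At ωB97M-V/def2-TZVP the median reaction energy for this step's class would be about -5 kcal/mol in place of +0.9 kcal/mol, so over half of the steps counted for it are downhill, not uphill.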